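`N#Cc1cccc([N:2]2[CH2:9][C:3]2(C#N)C#N)c1>>N#Cc1cccc([N+:2](=[CH2:9])[C-:3](C#N)C#N)c1`

`N#C[C:3]1(C#N)[CH2:9][N:2]1c1ccccc1F>>N#C[C-:3](C#N)[N+:2](c1ccccc1F)=[CH2:9]`

As drawn, from left to right, either reaction is a ring opening of an aziridine to an azomethine ylide.

Both reactions share one core. Each reactant is a saturated three-membered ring of one nitrogen and two carbons. The ring atoms are N2, C3 and C9 in the 3-cyanophenyl member and in the 2-fluorophenyl member alike. C3 is a quaternary carbon that carries two cyano groups, C9 is a methylene carbon, and N2 carries one aryl group. The bond that breaks is C3-C9, the ring edge opposite N2. No pair of previously unbonded atoms becomes bonded. N2 stays attached to both carbons, and N2-C9 rises to a double bond as drawn. The one group that is changed is the aryl group on N2, which stands next to both ends of the breaking bond. In the 3-cyanophenyl member, a cyano group stands on the aryl ring, with one ring carbon between its own carbon and the ring carbon bonded to N2. In the 2-fluorophenyl member, a fluorine stands on the ring carbon directly adjacent to the ring carbon bonded to N2. Each product is an open-chain azomethine ylide in which N2 stands between C3 and C9. N2 bears a formal positive charge, C3 bears a formal negative charge and both its cyano groups, and C9 is a methylene end.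

The kind of energy and the level stay the same throughout: electronic energy, at B3LYP-D3(BJ)/def2-SVP; no lower barrier is named where the two lie within 1.0 kcal/mol; no structure is optimised anew in the solvent model: the geometries are the gas-phase ones; a barrier means, for both members, the height above the reactant at its lowest located minimum. The 3-cyanophenyl member's barrier stands at 25.2 kcal/mol and the 2-fluorophenyl member's at 25.9 kcal/mol in the gas phase, a gap of 0.7 kcal/mol: too close to call. The barriers in a conductor-like polarizable continuum model of acetonitrile are 23.0 kcal/mol for the 3-cyanophenyl member and 24.3 kcal/mol for the 2-fluorophenyl member; between the two lies a gap of 1.3 kcal/mol, the 3-cyanophenyl member being the lower. From the gas phase to the conductor-like model of acetonitrile the 3-cyanophenyl member's barrier moves by -2.2 kcal/mol and the 2-fluorophenyl member's by -1.6 kcal/mol; the gap, the 2-fluorophenyl member's barrier less the 3-cyanophenyl member's, goes from +0.7 kcal/mol to +1.3 kcal/mol: a move of 0.6 kcal/mol. Across 90 counted pairs of 50 reactions in this class, a barrier's move has a median size of 2.1 kcal/mol, a gap's move one of 0.2 kcal/mol, and eight of ten gaps move by no more than 0.4 kcal/mol; among the 16 pairs with a called gap in the gas phase the order is the same in the conductor-like model of acetonitrile for 14, the other way round for none and too close to call for 2; this pair is among those counted. Turning to a further pair of the class, the gap in the conductor-like model of acetonitrile is usually found within 0.4 kcal/mol of the gap in the gas phase; a barrier by itself moves by 2.1 kcal/mol in the median, at least twice as far as a gap (0.2 kcal/mol); none of these numbers says how accurate the continuum model is. This pair's gap moves by 0.6 kcal/mol, beyond the allowance of 0.4 kcal/mol; the order of the two is too close to call in the gas phase and called in the conductor-like model of acetonitrile, with the 3-cyanophenyl member the lower.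

How often such an estimate holds was counted on some computed cases of the class; for further cases it may hold less often.

Outside that comparison, on the same geometries, the more reliable ωB97M-V/def2-TZVP gives gas-phase barriers of 33.4 kcal/mol for the 3-cyanophenyl member and 34.0 kcal/mol for the 2-fluorophenyl member.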